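The bonds to be made in `C[C:10](=[O:5])[C:3](c1cccnc1)=[C:8]=[O:7].CO[C:4]#[CH:6]>>CO[c:4]1[c:8](=[O:7])[c:3](-c2cccnc2)[c:10](C)[o:5][cH:6]1` are O5-C6 and C8-C4; the bonds that change in order are O5-C10, C10-C3, C3-C8 and C6-C4.

The step drawn here, read from left to right, is a [4+2] cycloaddition of an alpha-oxoketene with an alkyne to a 4H-pyran-4-one.

What does each molecule bring? The alpha-oxoketene `C[C:10](=[O:5])[C:3](c1cccnc1)=[C:8]=[O:7]` holds the chain O5, C10, C3, C8, with a double bond O5-C10, a single bond C10-C3 and a double bond C3-C8. C8 also bears O7 by a double bond, which makes this the ketene end of the molecule. C10 carries a methyl group. C3 carries a pyridine ring, bound through a carbon separated from the ring nitrogen by one further carbon. The alkyne `CO[C:4]#[CH:6]` is a terminal one: C6 bears a hydrogen, C4 bears a methoxy group, and a triple bond joins them.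

Which end of the alkyne goes to which end of the chain? O5-C6 forms at the alkyne carbon that bears the hydrogen, and C8-C4 forms at the one that bears the methoxy group.

What becomes of the bonds in between? O5-C10 drops to a single bond, C10-C3 rises to a double bond, and C3-C8 drops to a single bond. The triple bond C6-C4 becomes a double bond. C8-O7 is drawn as a double bond on both sides.

What is new in the product? `CO[c:4]1[c:8](=[O:7])[c:3](-c2cccnc2)[c:10](C)[o:5][cH:6]1` holds a new six-membered ring with O5 as its ring oxygen and C8 as its carbonyl carbon. The methoxy group now stands on a ring carbon, and the hydrogen on the ring carbon bound to O5.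

Gas phase, electronic energies, barriers from the separated molecules; the geometries come from B3LYP-D3(BJ)/def2-SVP. From B3LYP-D3(BJ)/def2-SVP to ωB97M-V/def2-TZVP this step's barrier goes from 19.1 kcal/mol to 25.5 kcal/mol: by +6.4 kcal/mol. Eight of ten of the 47 steps of its class computed alike show a move between +6.1 kcal/mol and +8.3 kcal/mol, with a median of +7.3 kcal/mol: this step lies inside that span. What to allow for on a next step of this class computed alike: 1.2 kcal/mol around the barrier at B3LYP-D3(BJ)/def2-SVP with the class's median added, as in eight of ten or more of these steps. On this step itself 19.1 kcal/mol with the median added gives 26.4 kcal/mol, 0.9 kcal/mol from the 25.5 kcal/mol at ωB97M-V/def2-TZVP: within that allowance.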